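`C[CH:9]=[N+:2]=[N-:3].CS(=O)(=O)[C:1]#[N:7]`

Which bonds have to be made here? You need C9-C1 and N3-N7, and you can find both atom pairs in the labelled step: `C[CH:9]=[N+:2]=[N-:3].CS(=O)(=O)[C:1]#[N:7]>>CS(=O)(=O)[C:1]1=[N:7][N:3]=[N:2][C@@H:9]1C`. The step drawn here, read from left to right, is a 1,3-dipolar cycloaddition of a diazo compound to a cyano group. What are the two molecules on the left? One is diazoethane, a chain of C9, N2 and N3 in which N2 bears a formal plus charge and N3 a formal minus charge. The other is methanesulfonyl cyanide, whose cyano group is C1 triple-bonded to N7. What does the right side hold? One molecule, a ring of five atoms: C1, N7, N3, N2 and C9, in that order. Now look at the new bonds. C9-C1 joins a carbon of one molecule to a carbon of the other, and N3-N7 joins the terminal nitrogen of the diazo unit to the nitrogen of the cyano group. What is gone? Two multiple bonds each give up one bond: C9-N2 drops to a single bond, and C1-N7 drops to a double bond. The formal charges on N2 and N3 are gone from the drawing as well. And what sits at the reacting carbons? C9 carries a methyl group and a hydrogen, and in the product it is a stereocentre, drawn as one configuration. C1 carries the methylsulfonyl group, attached through sulfur. In this class two molecules become one; the geometries, the harmonic frequencies and the energies all come from one level, B3LYP-D3(BJ)/def2-SVP in the gas phase; each reaction energy is the difference between the separate, relaxed molecules of the two sides: what the product side has, less what the reactant side has. A correction of +4.1 kcal/mol leads from this step's reaction energy of -27.0 kcal/mol in electronic energy to -22.9 kcal/mol with zero-point energy. Zero-point energy is what vibrations hold even at absolute zero; where two molecules join, part of their translation and rotation turns into new vibrations, which add to the product side's zero-point energy. Whatever the class, over 22,029 computed steps in which two molecules become one, the largest with 28 non-hydrogen atoms, the median of the corrections is +4.5 kcal/mol and four in five fall between +3.4 kcal/mol and +5.6 kcal/mol; for a similar step of a class not counted here: add 4.5 kcal/mol to its electronic reaction energy; margin 1.1 kcal/mol. That margin comes from the classes counted, most of them cycloadditions, and holds less often outside them. In this one class 63 steps are counted: median correction +4.0 kcal/mol, four fifths of them between +3.2 kcal/mol and +4.6 kcal/mol; this step lies inside that range. With the class known, add 4.0 kcal/mol to a further step's electronic reaction energy to get the one with zero-point energy, with a margin of 0.8 kcal/mol, that range's farthest reach from its median; it is the correction's spread that the margin measures: how accurate the reaction energy is at this level is another matter. For this step the count of molecules alone leads to -22.5 kcal/mol, the calculation to -22.9 kcal/mol: a gap of 0.4 kcal/mol, inside the count's margin of 1.1 kcal/mol. The class's rule on this step: -27.0 kcal/mol plus 4.0 kcal/mol gives -23.0 kcal/mol, 0.1 kcal/mol from the computed -22.9 kcal/mol, inside the class's margin of 0.8 kcal/mol; of the two the class's rule lands nearer.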